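`C[C:7]([CH:9]=[CH2:4])=[CH2:1].C1CC[C:5](=[S:3])C1>>C[C:7]1=[CH:9][CH2:4][C:5]2(CCCC2)[S:3][CH2:1]1`

`O=C[C:7]([CH:9]=[CH2:4])=[CH2:1].C1CC[C:5](=[S:3])C1>>O=C[C:7]1=[CH:9][CH2:4][C:5]2(CCCC2)[S:3][CH2:1]1`

Each of the two reactions drawn here, read from left to right, is a hetero-Diels-Alder reaction of a diene with a thiocarbonyl compound.

The thione partner is the same in both reactions: cyclopentanethione, a five-membered carbocycle in which C5 carries a double bond to S3. The other partner in each is a conjugated diene with the four-carbon chain C1, C7, C9, C4, in which the double bonds C7-C1 and C4-C9 are joined by the single bond C9-C7. C1 and C4 are its two methylene ends. In both the methyl member and the formyl member, two bonds form, C4-C5 and C1-S3, and no bond breaks. C5-S3, C7-C1 and C4-C9 each drop to a single bond, and C9-C7 rises to a double bond. The one group that differs stands on C7: a methyl group in the methyl member, a formyl group in the formyl member. C7 is an inner atom of the diene and takes neither new bond; it is bonded directly to C1, the atom that bonds to S3, and it stands two bonds from C4, through C9. Each product has a new six-membered ring of C1, S3, C5, C4, C9 and C7, with sulfur as its one heteroatom. C5 is a spiro centre shared with the five-membered carbocycle, and the methyl or formyl group remains on C7, now an atom of the ring double bond.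

Every barrier below is an electronic energy at B3LYP-D3(BJ)/def2-SVP; the two barriers have the same kind of zero: the separated molecules; the energies in both media rest on the geometries optimised in the gas phase; at 1.0 kcal/mol or less a gap counts as too close to call. In the gas phase one finds a barrier of 10.2 kcal/mol for the methyl member and of 6.0 kcal/mol for the formyl member: the formyl member has the lower barrier, by 4.2 kcal/mol. The methyl member's barrier stands at 11.3 kcal/mol and the formyl member's at 7.0 kcal/mol in a conductor-like polarizable continuum model of acetonitrile; the formyl member's is the lower by 4.3 kcal/mol. The methyl member's barrier moves by +1.1 kcal/mol from the gas phase to the conductor-like model of acetonitrile, the formyl member's by +1.0 kcal/mol; the gap, the formyl member's barrier less the methyl member's, goes from -4.2 kcal/mol to -4.3 kcal/mol: a move of 0.1 kcal/mol. For the 80 pairs counted in this class, which 107 reactions make up, a gap moves by 0.4 kcal/mol in the median where a barrier moves by 0.8 kcal/mol (sizes alone), and by 0.7 kcal/mol or less in eight pairs of ten; where the gap is called in the gas phase, in 57 pairs, the order holds in the conductor-like model of acetonitrile in 55, turns in none and is too close to call in 2; the class's count takes in this pair too. Where a further pair of the class comes in, take the gap in the gas phase as the estimate of the gap in the conductor-like model of acetonitrile, usually to within 0.7 kcal/mol; the barriers themselves move at least twice as far: 0.8 kcal/mol in the median against 0.4 kcal/mol; these numbers are on the change of medium alone, not on how true the continuum model is. With 0.1 kcal/mol, the move of this pair's gap lies within the allowance of 0.7 kcal/mol; the order of the two holds, with the formyl member the lower in the gas phase as in the conductor-like model of acetonitrile.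

How often such an estimate holds was counted on some computed cases of the class; for further cases it may hold less often.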